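Student: What can you tell me about this step, from its structures to its barrier?

Tutor: Begin with the groups that sit on the reacting atoms in `CC(=O)[N-:7][N+:9](C)=[CH2:3].c1coc(C[C:4]#[CH:5])n1>>CC(=O)[N:7]1[N:9](C)[CH2:3][CH:5]=[C:4]1Cc1ncco1`. The step drawn here, read from left to right, is a 1,3-dipolar cycloaddition of an azomethine imine to an alkyne. In `[CH2:3]=[N+:9](C)[N-:7]C(C)=O`, N7 carries the formal negative charge and an acetyl group, while its neighbour N9 carries the formal positive charge and a methyl group. N9 is double-bonded to C3, a methylene end with two hydrogens. In `[CH:5]#[C:4]Cc1ncco1`, the triple bond C5-C4 stands at the end of the chain. C5 bears one hydrogen, and C4 bears a methylene group leading to a five-membered ring that holds one oxygen and one nitrogen. That methylene group is attached to the ring carbon lying between the oxygen and the nitrogen. Two bonds form: C3-C5 joins the methylene end to the hydrogen-bearing alkyne carbon, and N7-C4 joins the acetyl-bearing nitrogen to the alkyne carbon with the side chain. C3-N9 drops to a single bond, and C5-C4 drops to a double bond. The product `CC(=O)[N:7]1[C:4](Cc2ncco2)=[CH:5][CH2:3][N:9]1C` has a new five-membered ring of N7, N9, C3, C5 and C4, and it carries no formal charges. N7 now has three single bonds, to its acetyl carbon, N9 and C4, and C3 is a ring methylene between N9 and C5.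

The geometries come from B3LYP-D3(BJ)/def2-SVP; the barriers, electronic energies in the gas phase, count from the separated molecules. The barrier of this step: 3.9 kcal/mol at B3LYP-D3(BJ)/def2-SVP; 8.9 kcal/mol at B3LYP-D3(BJ)/def2-TZVP; the move, +5.0 kcal/mol. The median move among 392 steps of its class computed alike is +4.2 kcal/mol; eight of ten of those steps lie between +3.2 kcal/mol and +5.2 kcal/mol: this step lies inside that span. On a next step computed alike the B3LYP-D3(BJ)/def2-SVP barrier and the class's median together estimate the barrier that B3LYP-D3(BJ)/def2-TZVP would give, allowance 1.0 kcal/mol: of the steps counted, eight of ten or more bear that out. The bare distance between this step's two barriers is 5.0 kcal/mol; the sum comes to 8.1 kcal/mol with the median, 0.8 kcal/mol away: within the allowance. This step is itself among the 392 steps counted.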